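The bonds to be made and broken are read from the reaction as drawn, `CCC(=O)c1cccc([C:7]#[N+:1][S-:9])c1.[CH:4]#[CH:2]>>CCC(=O)c1cccc(-[c:7]2[n:1][s:9][cH:2][cH:4]2)c1`. The step drawn here, read from left to right, is a 1,3-dipolar cycloaddition of a nitrile sulfide to an alkyne.

Two bonds form, C7-C4 and S9-C2, and no bond breaks outright. One reactant, `CCC(=O)c1cccc([C:7]#[N+:1][S-:9])c1`, is built on a benzene ring with two substituents meta to each other. One substituent is a propanoyl group, a ketone carbonyl carrying an ethyl group; the other is the chain of C7, N1 and S9. C7 is bonded to a carbon of the benzene ring and by a triple bond to N1. N1 bears a formal positive charge and S9 a formal negative charge, and S9 is terminal, with N1 as its sole neighbour. The other reactant, `[CH:4]#[CH:2]`, is acetylene: a triple bond C4-C2, with one hydrogen on each carbon. The product, `CCC(=O)c1cccc(-[c:7]2[cH:4][cH:2][s:9][n:1]2)c1`, is neutral, with no formal charges on any atom, and carries an isothiazole, a five-membered ring of one nitrogen, one sulfur and three carbons. In this ring, C7-C4 joins the carbon bearing the benzene ring to one end of the former alkyne, and S9-C2 joins the sulfur to the other end. The drawn triple bond C7-N1 appears on the product side as a ring bond between carbon and nitrogen, and the drawn triple bond C4-C2 appears as a ring bond between two carbons. Of the ring atoms, C7 carries the substituted benzene ring, while N1 and S9 carry no substituent.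

Only the level of the energy changes: the geometries are those of B3LYP-D3(BJ)/def2-SVP; electronic energies in the gas phase are used throughout; a reaction energy is the difference between the separate, relaxed molecules of the two sides. From B3LYP-D3(BJ)/def2-SVP to B3LYP-D3(BJ)/def2-TZVP this step's reaction energy goes from -83.8 kcal/mol to -81.0 kcal/mol: a shift of +2.8 kcal/mol. For this class (396 counted steps), the same change of level shifts the reaction energy by +3.0 kcal/mol in the median, by +1.8 kcal/mol to +4.3 kcal/mol in eight of ten; this step, one of those counted, lies inside that span. For a further step in this class, the reaction energy at B3LYP-D3(BJ)/def2-TZVP is estimated as the one at B3LYP-D3(BJ)/def2-SVP plus 3.0 kcal/mol, give or take 1.3 kcal/mol (how far the span above reaches from its median); what the margin covers is the shift's spread among the counted steps, not the error of either level. Applied to this step, the rule turns -83.8 kcal/mol into -80.8 kcal/mol (plus 3.0 kcal/mol); the calculation at B3LYP-D3(BJ)/def2-TZVP has -81.0 kcal/mol, 0.2 kcal/mol away, inside the margin.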